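Student: In the rearrangement `[H]/[N:2]=[N:7]/N(C)[O:3][CH2:4]O>>[H]/[N:2]=[N+:7](/N(C)[O-:3])[CH2:4]O`, where along the path does the hydroxymethyl carbon let go of oxygen, and how high is the climb?

Tutor: Let us begin with what the drawing shows. In `[H]/[N:2]=[N:7]/N(C)[O:3][CH2:4]O` the carbon C4 is a methylene group that carries a hydroxyl group and is bonded to O3. O3 sits on a nitrogen that also bears a methyl group, and that nitrogen is bonded to N7. N7 is doubly bonded to N2, which carries a hydrogen. In the product `[H]/[N:2]=[N+:7](/N(C)[O-:3])[CH2:4]O` the hydroxymethyl group stands on N7, which now has a formal positive charge, and O3 remains on the methylated nitrogen with a formal negative charge. The bond C4-O3 breaks and the bond C4-N7 forms.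

What would one expect from these structures alone? A forecaster reasoned that a carbon migrating across three atoms should not exchange its bonds smoothly. It reasoned that the hydroxyl oxygen on the migrating carbon would take up the positive charge that develops as the carbon-oxygen bond stretches. The forecaster thought that the departing oxygen could carry negative charge. The breaking of the old bond was therefore expected to come first, and the new bond to nitrogen was expected only once the carbon had swung round. The forecaster pictured a late transition state that would look like a tight ion pair near the product. It expected a path that would show two stages within one barrier. The forecaster judged that the charge-separated product should lie above the neutral reactant, and it guessed a barrier accordingly.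

Now we walk along the path. Two conventions are needed: unless something else is named, an energy here is an electronic energy at B3LYP-D3(BJ)/def2-SVP in the gas phase, and a barrier is counted from the minimum at the reactant end of the path, and bond orders are Wiberg bond orders in the IAO basis.

Look at the two distances from C4 near the reactant end: at 1% of the stretch of the path in which the bonds change the electronic energy at B3LYP-D3(BJ)/def2-SVP in the gas phase is 15.1 kcal/mol above the minimum at the reactant end of the path, with C4-N7 at 2.52 Å (bond order 0.02), C4-O3 at 1.54 Å (0.84).

Next, keep your eye on the same two bonds beyond the top of the profile, where at 74% of that stretch the energy is 49.8 kcal/mol, with C4-N7 at 2.03 Å (bond order 0.50), C4-O3 at 2.36 Å (0.10).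

Between those two points stands the saddle point. The transition state lies at 55% of the stretch of the path in which the bonds change. As for its character, the blind forecast that the transition state would be late does not hold: judged by how far the bond changes have come, the transition state is central.

Now the sequence of the two bonds. C4-O3 reaches half of its change at 42% of the stretch of the path in which the bonds change, and C4-N7 reaches half of its change at 69% of that stretch. The blind forecast that C4-O3 would change before C4-N7 along the path holds: along the path C4-O3 changes before C4-N7.

On the question of how the path is divided, the forecast that the path would run in two stages does not hold: along the path the bonds change in one stage.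

That leaves the height of the climb. The path's own top corresponds to a 58.3 kcal/mol barrier in electronic energy above the minimum at the reactant end of the path at B3LYP-D3(BJ)/def2-SVP in the gas phase. A single-point energy on the same geometries yields a 66.5 kcal/mol barrier in electronic energy above the minimum at the reactant end of the path at ωB97M-V/def2-TZVP//B3LYP-D3(BJ)/def2-SVP in the gas phase. The blind forecast of 35.0 kcal/mol for the barrier in electronic energy above the minimum at the reactant end of the path at B3LYP-D3(BJ)/def2-SVP in the gas phase lies 23.3 kcal/mol under the calculated value.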